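Bonds to make and bonds to break, named by their atom labels, all come out of this scheme: `O=C(c1ccc([C:4]#[N+:5][S-:8])cc1)C(F)(F)F.Cl[C:6]#[CH:7]>>O=C(c1ccc(-[c:4]2[n:5][s:8][cH:7][c:6]2Cl)cc1)C(F)(F)F`. The step drawn here, read from left to right, is a 1,3-dipolar cycloaddition of a nitrile sulfide to an alkyne.

Two bonds to make: C4-C6 and S8-C7. Bonds to break: none as drawn, and every atom of the two reactants turns up in the product.

Now the partners. The nitrile sulfide is `O=C(c1ccc([C:4]#[N+:5][S-:8])cc1)C(F)(F)F`. C4 is triple-bonded to N5, N5 carries the formal plus charge, and S8, singly bonded to N5, carries the formal minus charge. That makes C4 and S8 the two ends of the reacting chain, with N5 between them. C4 has one substituent, a benzene ring. At the ring position opposite C4 sits a ketone carbonyl, and the other side of that carbonyl is a trifluoromethyl group. Neither the ketone nor the trifluoromethyl group takes part in the bond changes.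

The alkyne is `[CH:7]#[C:6]Cl`. C6 carries the chlorine and C7 carries the one hydrogen, so the two ends of the triple bond differ and two pairings with the nitrile sulfide can be drawn. The pairing in this scheme joins the chlorine-bearing C6 to C4 and the hydrogen-bearing C7 to S8.

The product, `O=C(c1ccc(-[c:4]2[n:5][s:8][cH:7][c:6]2Cl)cc1)C(F)(F)F`, holds one new five-membered ring, an isothiazole. C4-N5 and C6-C7, triple in the reactants, are now ring bonds, and the formal charges on N5 and S8 are gone. C4 bears the benzene ring, C6 the chlorine, and C7 its hydrogen.

Counted from the separated molecules: electronic energies, gas phase, geometries from B3LYP-D3(BJ)/def2-SVP throughout. -7.7 kcal/mol: by so much this step's barrier moves from B3LYP/def2-SVP, 16.3 kcal/mol, to B3LYP-D3(BJ)/def2-SVP, 8.6 kcal/mol. In its class, 298 steps computed alike, the same change comes to -8.1 kcal/mol in the median and to between -10.0 kcal/mol and -6.1 kcal/mol in eight of ten: this step lies inside that span. In eight of ten or more of these steps the class's median, added to the barrier at B3LYP/def2-SVP, gave the barrier at B3LYP-D3(BJ)/def2-SVP to within 2.0 kcal/mol: on a next step of the class computed alike allow for that much. Held against this step: the sum, 8.2 kcal/mol, lies 0.4 kcal/mol from the barrier at B3LYP-D3(BJ)/def2-SVP, 8.6 kcal/mol: inside the allowance.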